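Which bonds have to be made and broken in `C[C:5]#[N+:4][CH2-:3].CCC[C:8](C)=[CH2:2]>>CCC[C@@:8]1(C)[CH2:3][N:4]=[C:5](C)[CH2:2]1`? As drawn, from left to right, this step is a 1,3-dipolar cycloaddition of a nitrile ylide to an alkene.

C5-C2 and C3-C8 are the two new bonds, and no pair of atoms bonded on the left stands apart on the right. C2-C8, the double bond of the alkene, drops to a single bond.

What are the two molecules on the left? One is the nitrile ylide, a chain of C3, N4 and C5 in which C5 is triply bonded to N4. N4 carries the formal positive charge and C3 the formal negative one. The other is an alkene, with its double bond between C2 and C8.

What stands at the reacting atoms? C3 and C2 are each a methylene end with two hydrogens. C5 bears a methyl group, and C8 bears a methyl group and a propyl group.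

What stands on the right? It is one molecule with no formal charges, a five-membered ring holding one nitrogen. Going round it, C8 is bonded to C3, C3 to N4, N4 to C5, C5 to C2 and C2 to C8. The triple bond of the ylide stands in the ring as a double bond. C8 is drawn as a stereocentre with one configuration.

By reaction energy is meant the difference between the separate, relaxed molecules of the two sides; all energies are electronic energies in the gas phase; one set of geometries, optimised at B3LYP-D3(BJ)/def2-SVP, serves both levels. For this step the calculation gives a reaction energy of -69.9 kcal/mol at B3LYP-D3(BJ)/def2-SVP and of -77.1 kcal/mol at ωB97M-V/def2-TZVP, a shift of -7.2 kcal/mol. In this class, with 440 steps counted, shifts run from -7.8 kcal/mol to -5.7 kcal/mol in eight cases of ten, with a median of -6.5 kcal/mol; among those counted, this step lies inside that span. As to a further step of the class, the estimate of the reaction energy at ωB97M-V/def2-TZVP is the value at B3LYP-D3(BJ)/def2-SVP less 6.5 kcal/mol, usually to within 1.3 kcal/mol (how far that span reaches from its median); what the margin covers is the shift's spread among the counted steps, not the error of either level. Worked on this step, -69.9 kcal/mol less 6.5 kcal/mol makes -76.4 kcal/mol, against -77.1 kcal/mol at ωB97M-V/def2-TZVP, a gap of 0.7 kcal/mol, inside the margin; if the 6.5 kcal/mol is left out, the gap comes to 7.2 kcal/mol.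

How often such an estimate holds was counted on some computed cases of the class; for further cases it may hold less often.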